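`C[C:9]1=[C:3](C(F)(F)F)[CH2:5]O[CH2:4]1>>C[c:9]1[c:3](C(F)(F)F)[cH:5]o[cH:4]1.[H][H]`

`C[C:9]1=[C:3](Oc2ccccc2)[CH2:5]O[CH2:4]1>>C[c:9]1[c:3](Oc2ccccc2)[cH:5]o[cH:4]1.[H][H]`

The two reactions shown share their class: either one, taken from left to right as drawn, is a loss of dihydrogen from a five-membered ring (a 1,4-elimination across the ring).

In the trifluoromethyl member and the phenoxy member alike, the left-hand side holds one molecule: a five-membered ring of C3, C5, the ring oxygen, C4 and C9, with a methyl group on C9 and C3-C9 drawn as a double bond. C4 and C5 each carry two hydrogens, among them H4 on C4 and H5 on C5. The right-hand side of each reaction holds two molecules: the ring, with one hydrogen on C4 and one on C5, and dihydrogen. H5-H4 is the new bond, and H5-C5 and C4-H4 are gone. Within the ring, C5-C3 and C9-C4 gain double-bond character, and C3-C9 drops to a single bond. The one group that is changed stands on C3: the trifluoromethyl member has a trifluoromethyl group there, bonded through its carbon, and the phenoxy member has a phenoxy group, bonded through its oxygen. On both sides of each reaction, the group sits on C3, an atom of two ring bonds that change. C3 is next to C5, the carbon of H5-C5, while C9 stands between C3 and C4, the carbon of C4-H4.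

Lower means further towards the negative; at 1.0 kcal/mol or less apart, two reaction energies are too close to call; the level B3LYP-D3(BJ)/def2-SVP and the gas phase are common to the four reaction energies; right-hand side less left-hand side, taken between the separate, relaxed molecules of the two sides: that is either member's reaction energy; reactants and products keep the structures optimised at B3LYP-D3(BJ)/def2-SVP, where their harmonic frequencies are computed as well; in the zero-point-corrected energy each molecule's electronic energy is raised by the zero-point energy of its harmonic vibrations.

Taken in electronic energy, the reaction energy is 13.0 kcal/mol in the trifluoromethyl member's case and 15.5 kcal/mol in the phenoxy member's: the trifluoromethyl member is lower in reaction energy by 2.5 kcal/mol.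

The trifluoromethyl member has a reaction energy of 5.4 kcal/mol in the zero-point-corrected energy, the phenoxy member one of 7.8 kcal/mol, so that the trifluoromethyl member lies 2.4 kcal/mol lower.

The phenoxy member's reaction energy less the trifluoromethyl member's equals the energy of an exchange on paper, in which the phenoxy member's reaction runs forwards and the trifluoromethyl member's backwards.

The shifts from electronic energy to the zero-point-corrected energy are -7.6 kcal/mol (the trifluoromethyl member) and -7.7 kcal/mol (the phenoxy member); that takes the difference from +2.5 kcal/mol to +2.4 kcal/mol: a change of 0.1 kcal/mol.

From 178 reactions of this class 213 pairs were formed and counted: a pair's difference changes by a median of 0.1 kcal/mol, against 7.7 kcal/mol for a reaction energy alone, both as sizes; in eight pairs out of ten the change is 0.1 kcal/mol or less; for the 88 pairs that can be ranked in electronic energy, the ranking in the zero-point-corrected energy is the same in 80, reversed in none and too close to call in 8; this pair was itself counted.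

For a pair of the class that was not counted, estimate the difference in the zero-point-corrected energy by the one in electronic energy; eight times out of ten the two lie within 0.1 kcal/mol; in 80 of the 88 ranked pairs the lower member stays the same; for a single reaction energy the median shift is 7.7 kcal/mol, two times the difference's 0.1 kcal/mol or more; whether the harmonic treatment is right in itself, these counts do not say.

This pair's own difference changes by 0.1 kcal/mol between the two settings, within the rule's 0.1 kcal/mol; in electronic energy as in the zero-point-corrected energy, the lower reaction energy belongs to the trifluoromethyl member.

How often such an estimate holds was counted on some computed cases of the class; for further cases it may hold less often.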